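`C[c:8]1c(=O)o[cH:9][cH:1][cH:7]1.c1csc([C:4]#[CH:5])c1>>C[C@@:8]12C(=O)O[C@@H:9]([CH:1]=[CH:7]1)[C:4](c1cccs1)=[CH:5]2`

`C[c:8]1c(=O)o[cH:9][cH:1][cH:7]1.FC(F)(F)[C:4]#[CH:5]>>C[C@:8]12C(=O)O[C@H:9]([CH:1]=[CH:7]1)[C:4](C(F)(F)F)=[CH:5]2`

Each of the two reactions drawn here, read from left to right, is a Diels-Alder reaction of a 2-pyrone with an alkyne.

Same in both the 2-thienyl member and the trifluoromethyl member: the pyrone, a six-membered lactone ring with one methyl group on it. Going round that ring: C8 carries the methyl group and is bonded to the carbonyl carbon; the carbonyl carbon is bonded to the ring oxygen, the ring oxygen to C9, then come C1 and C7, and C7 closes back onto C8. The diene is C8=C7-C1=C9, with C8 and C9 as its ends.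

The other partner is a terminal alkyne in both members, C4 triple-bonded to C5, with a hydrogen on C5. Two bonds form, C8-C5 and C9-C4, and nothing breaks as drawn. C8-C7 drops to a single bond, C1-C9 drops to a single bond, C7-C1 rises to a double bond, and C5-C4 goes from triple to double.

The one group that is changed stands on C4, directly on an atom that takes on a new bond. In the 2-thienyl member, C4 carries a thiophene ring through the ring carbon next to sulfur; in the trifluoromethyl member, it carries a carbon with three fluorines.

Each product is a bridged bicyclic lactone. C8 and C9 are the bridgeheads, linked by three two-atom bridges: the lactone unit, C7=C1 and C5=C4. The methyl group stays on C8, and the changed group stays on C4, beside C9.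

The zero of both barriers is the separated molecules; the numbers compared are electronic energies in the gas phase; each structure is the one optimised at B3LYP-D3(BJ)/def2-SVP, whatever the level of its energy; a gap is called only where it is larger than 1.0 kcal/mol.

At M06-2X/def2-TZVP the calculation gives 24.2 kcal/mol for the 2-thienyl member and 18.9 kcal/mol for the trifluoromethyl member: the trifluoromethyl member has the lower barrier, by 5.3 kcal/mol.

At ωB97M-V/def2-TZVP one finds a barrier of 23.6 kcal/mol for the 2-thienyl member and of 18.5 kcal/mol for the trifluoromethyl member; the gap is 5.1 kcal/mol, and the lower barrier is the trifluoromethyl member's.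

Going from M06-2X/def2-TZVP to ωB97M-V/def2-TZVP, the barrier of the 2-thienyl member moves by -0.6 kcal/mol, that of the trifluoromethyl member by -0.4 kcal/mol; the trifluoromethyl member's barrier less the 2-thienyl member's makes a gap of -5.3 kcal/mol before the change and of -5.1 kcal/mol after, a move of 0.2 kcal/mol.

Taking the counted pairs of the class together, 533 pairs of 315 reactions, the median size of a barrier's move is 0.5 kcal/mol, that of a gap's move 0.3 kcal/mol; 0.6 kcal/mol or less is the move of eight gaps in ten; counted over the 319 pairs whose gap is called at M06-2X/def2-TZVP: the same order at ωB97M-V/def2-TZVP in 273, the other order in none, too close to call in 46; this pair is one of those counted.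

When a further pair of the class is taken up, the estimate of the gap at ωB97M-V/def2-TZVP is the gap at M06-2X/def2-TZVP, to within 0.6 kcal/mol in eight cases of ten; against a gap's 0.3 kcal/mol, a barrier's own median move is 0.5 kcal/mol: more, but not twice as much; what is counted is what the change of level does to a pair's gap, not the error of either level.

The gap of this pair moves by 0.2 kcal/mol, which lies within the 0.6 kcal/mol that covers eight cases of ten; and the order stands: the lower barrier is the trifluoromethyl member's at M06-2X/def2-TZVP and at ωB97M-V/def2-TZVP.

How often such an estimate holds was counted on some computed cases of the class; for further cases it may hold less often.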